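What happens to this bridged molecule, bond by bond, and what does its barrier tell me about a further reaction of the same class?

Start with the groups as drawn in `CO[C@:6]12[CH:7]=[CH:3][C@H:9]([C:10](=O)[O:2]1)[C:4](C)=[C:8]2OC>>CO[c:6]1[cH:7][cH:3][cH:9][c:4](C)[c:8]1OC.O=[C:10]=[O:2]`: a methoxy group sits on C6, a second methoxy group on C8, a methyl group on C4, and one hydrogen on C9. The step drawn here, read from left to right, is a retro-Diels-Alder loss of carbon dioxide from the bicyclic adduct of a 2-pyrone and an alkyne.

Now take the reactant, `CO[C:8]1=[C:4](C)[C@@H:9]2[CH:3]=[CH:7][C@@:6]1(OC)[O:2][C:10]2=O`, one part at a time. C6 and C9 are its two bridgeheads, and three bridges of two atoms each join them. One bridge is C7 and C3, linked by a double bond, and each of these carbons bears one hydrogen. Another is C8 and C4, also linked by a double bond, and it carries the methoxy group on C8 and the methyl group on C4. The third is O2 and C10: O2 is bonded to C6, C10 is bonded to C9, and C10 also bears a carbonyl oxygen. This third bridge is a ring ester. C6 carries two oxygens, that of its methoxy group and O2.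

Two bonds break, C9-C10 and C6-O2, and they are the two bonds that tie the ester bridge to the bridgeheads. No new bond forms between atoms that were unbonded. The atoms of that bridge end up in carbon dioxide, `O=[C:10]=[O:2]`, where O2-C10 rises to a double bond. In the carbon skeleton, C9-C3, C9-C4, C7-C6 and C6-C8 gain double-bond character, while C3-C7 and C4-C8, drawn as double bonds in the reactant, become bonds of a benzene ring. That ring of C6, C7, C3, C9, C4 and C8 is what is new in `CO[c:6]1[cH:7][cH:3][cH:9][c:4](C)[c:8]1OC`, and C6 now bears the methoxy group as its one substituent.

In this class one molecule passes through the saddle point; level, geometries and harmonic frequencies: B3LYP-D3(BJ)/def2-SVP; an ideal gas, 298.15 K, 1 atm; barriers count from the reactant at its lowest located minimum. From electronic to Gibbs free energy a barrier adds three changes: zero-point energy, thermal enthalpy, and entropy times minus the temperature. This reaction's barrier: 9.0 kcal/mol in electronic energy, 7.5 kcal/mol in free energy; the correction is -1.5 kcal/mol. One molecule keeps its translation and nearly all its rotation: the entropy term alone comes to -0.4 kcal/mol. In the 163 reactions counted for this class the median correction is -1.9 kcal/mol, four in five from -2.2 kcal/mol to -1.5 kcal/mol; here it lies at the upper end of that range. What to try on a further reaction of the class: take off 1.9 kcal/mol, allow a margin of 0.4 kcal/mol; at least four cases in five stayed inside that. What the median correction gives here, 7.1 kcal/mol, misses the computed 7.5 kcal/mol by 0.4 kcal/mol: inside the margin.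

How often such an estimate holds was counted on some computed cases of the class; for further cases it may hold less often.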